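What has to be known first is the drawing itself: `c1ccc2c(c1)CN([CH:4][c:2]1ccccc1)C2.[CH2:6]=[CH:5]C#N>>[c:2]1([C@H:4]([CH2:6][CH:5]C#N)N2Cc3c(cccc3)C2)ccccc1`. The forecaster thought at once of a carbon-centred radical at C4 beside a phenyl ring and a ring nitrogen. It reasoned that this radical would attack the terminal carbon C6 and leave a new radical on C5 beside the cyano group. The change drawn is an addition of a carbon radical to an alkene with an acceptor group. In the drawing, C4 bears the phenyl ring through C2, and its nitrogen belongs to a five-membered ring fused to a benzene ring. C6 is the methylene end of the alkene.

What driving force can such a step have? The forecaster reasoned that the ring and the nitrogen lone pair would both stabilise the radical at C4. It expected that stabilisation to be lost on addition, with the cyano-stabilised radical on C5 recovering only part of it. The step should be exothermic because a carbon-carbon sigma bond would replace a pi bond, but it should be so only moderately.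

What might work in the opposite direction? The forecaster argued that charge transfer from the electron-rich radical to the electron-poor alkene should lower the barrier appreciably. It judged that the two effects would partly offset.

What of the reference for the climb? Because the bound partners should lie below separated ones, the climb from them should be larger than the apparent barrier. The forecaster expected little loss of translational entropy at the transition state, so the free energy correction should be small and positive.

And the geometry of that transition state? A stabilised radical and moderate exothermicity should give a fairly early transition state, and the forming C4-C6 bond should be long.

What has to be known now is the height itself, and what the energies refer to. Behind the coordinates and energies stands a neural network potential, OrbMol v2. Barriers count from the complex of both partners, as gas-phase free energy (low modes after Grimme, at 298 K and 1 atm).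

How high is the climb, then? The calculation arrives at a barrier that comes to 10.1 kcal/mol. The blind guess of 10.0 kcal/mol for the barrier proved 0.1 kcal/mol too low. The start is one located arrangement of the partners, in one conformer, which need not be the lowest.

And what does the step yield in energy? Next comes a reaction energy that comes to -4.2 kcal/mol between the path's two minima.

Which lengths answer the question of geometry? For the alkene bond, the optimised structures have C6-C5 at 1.33 Å at the reactant end of the path, C6-C5 at 1.38 Å in the transition state and C6-C5 at 1.49 Å at the product end of the path. The bond from C4 into the phenyl ring shows C4-C2 at 1.41 Å at the path's start, C4-C2 at 1.46 Å at the saddle point and C4-C2 at 1.52 Å at the path's end.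

What remains is the bond that forms. The computed structures hold C4-C6 at 1.56 Å at the path's product end and C4-C6 at 2.15 Å in the transition state. The guess of 2.27 Å for C4-C6 ended up 0.12 Å too long. The potential aims to copy ωB97M-V with def2-TZVPD.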